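`COC(=O)c1ccc([C:9]([CH2:3][O:1][CH:8]=[CH2:2])=[CH2:6])cc1`

I start with the bonds. C2-C6 has to form and O1-C3 has to break. Alongside them, C8-O1 rises to a double bond and C3-C9 rises to a double bond. C2-C8 drops to a single bond and C9-C6 drops to a single bond. I check that against the drawings. The reactant is `COC(=O)c1ccc([C:9]([CH2:3][O:1][CH:8]=[CH2:2])=[CH2:6])cc1` and the product is `COC(=O)c1ccc([C:9](=[CH2:3])[CH2:6][CH2:2][CH:8]=[O:1])cc1`. C2 is the methylene end of the vinyl group on O1. C6 is the methylene end on C9. Those two ends become joined, and C8 ends up as the aldehyde carbon. The ring with the ester group stays on C9 on both sides, and none of its bonds is on my list.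

Now the saddle point. It and the minima on both sides were optimised at B3LYP-D3(BJ)/def2-SVP. At the saddle point the reacting atoms form a ring of six atoms, in a boat shape. I have three questions. How high is this saddle point above the reactant? How much energy does the whole step release? How far do those two numbers differ from level to level?

I fix the convention now. What follows is electronic energy at B3LYP-D3(BJ)/def2-SVP in the gas phase wherever nothing else is named, with each barrier counted from the reactant at its lowest located minimum. The calculation gives a barrier in electronic energy above the reactant at its lowest located minimum at B3LYP-D3(BJ)/def2-SVP in the gas phase that comes to 29.4 kcal/mol. For the whole step I write down a reaction energy in electronic energy between the separate, relaxed molecules of the two sides at B3LYP-D3(BJ)/def2-SVP in the gas phase that comes to -17.5 kcal/mol.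

That is my reference. Every other level is a single point on those optimised geometries. I take the next level now. What does this level make of the step? I note a barrier in electronic energy above the reactant at its lowest located minimum at PBE0-D3(BJ)/def2-SVP//B3LYP-D3(BJ)/def2-SVP in the gas phase that comes to 32.1 kcal/mol. In electronic energy in the gas phase, the change from B3LYP-D3(BJ)/def2-SVP to PBE0-D3(BJ)/def2-SVP//B3LYP-D3(BJ)/def2-SVP raises the barrier, counted from the reactant at its lowest located minimum, by 2.8 kcal/mol. Across the step I note a reaction energy in electronic energy between the separate, relaxed molecules of the two sides at PBE0-D3(BJ)/def2-SVP//B3LYP-D3(BJ)/def2-SVP in the gas phase that comes to -18.9 kcal/mol.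

Now I change the basis set. What stands there? I record a barrier in electronic energy above the reactant at its lowest located minimum at PBE0-D3(BJ)/def2-TZVP//B3LYP-D3(BJ)/def2-SVP in the gas phase that comes to 30.8 kcal/mol. In electronic energy in the gas phase, the change from B3LYP-D3(BJ)/def2-SVP to PBE0-D3(BJ)/def2-TZVP//B3LYP-D3(BJ)/def2-SVP raises the barrier, counted from the reactant at its lowest located minimum, by 1.5 kcal/mol. The two sides of the step are separated by a reaction energy in electronic energy between the separate, relaxed molecules of the two sides at PBE0-D3(BJ)/def2-TZVP//B3LYP-D3(BJ)/def2-SVP in the gas phase that comes to -18.5 kcal/mol.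

One level remains. I keep the procedure unchanged. Here I have a barrier in electronic energy above the reactant at its lowest located minimum at ωB97M-V/def2-TZVP//B3LYP-D3(BJ)/def2-SVP in the gas phase that comes to 34.8 kcal/mol. In electronic energy in the gas phase, the change from B3LYP-D3(BJ)/def2-SVP to ωB97M-V/def2-TZVP//B3LYP-D3(BJ)/def2-SVP raises the barrier, counted from the reactant at its lowest located minimum, by 5.4 kcal/mol. For the whole step I finish with a reaction energy in electronic energy between the separate, relaxed molecules of the two sides at ωB97M-V/def2-TZVP//B3LYP-D3(BJ)/def2-SVP in the gas phase that comes to -18.1 kcal/mol.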